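What caught the eye at once in `[CH2:9]=[N+:6]=[N-:8].COC[C:2]#[CH:5]>>COC[C:2]1=[CH:5][N:8]=[N:6][CH2:9]1` was the side chain on the triple bond, a methoxymethyl group. The step drawn here, read from left to right, is a 1,3-dipolar cycloaddition of a diazo compound to an alkyne. Partner A is `[CH2:9]=[N+:6]=[N-:8]`, which bears N6, N8 and C9, and partner B is `[CH:5]#[C:2]COC`, which bears C2 and C5. The drawn structures fix the atoms that matter. C2 carries the methoxymethyl group, and C5 is the terminal carbon of the triple bond. The ether oxygen stands one methylene carbon away from C2. In partner A, C9 is the methylene end, N8 is the terminal nitrogen and N6 sits between them. Two bonds form, C9-C2 and N8-C5, and they close a ring of five atoms: C2, C5, N8, N6 and C9. C9-N6 drops to a single bond in the drawn product, and C2-C5 drops from a triple to a double bond. C9 ends as a ring methylene joined to C2 and N6, and the methoxymethyl group stays on C2.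

The forecaster reasoned that this group would perturb the triple bond only weakly. It thought the oxygen would withdraw slightly through the chain, with no conjugation to the triple bond. The forecaster concluded that the alkyne would behave almost like an unactivated terminal alkyne. The forecaster argued that the barrier should lie above those of activated alkynes because the unoccupied orbital of this alkyne would gain nothing from conjugation. The forecaster thought the carbon end of partner A would be the more electron-rich end. It reasoned that carbon-carbon bond formation would be the more advanced of the two. It expected C9-C2 to be somewhat shorter than N8-C5 at the transition state. The forecaster pictured a transition state roughly midway between the two ends of the path.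

The geometry of the saddle point comes up for examination now. The optimised structure has a C9-C2 distance of 2.25 Å at the transition state. The forecast of 2.25 Å for C9-C2 proved exactly right, which counts as a hit. The second forming bond appears with an N8-C5 distance of 2.31 Å. The forecast of 2.40 Å for N8-C5 proved 0.09 Å too long, which counts as a hit. The finished ring has a C9-C2 distance of 1.49 Å at the product end of the path and an N8-C5 distance of 1.43 Å. The path has a single stage.

How far have the bonds come at the saddle point? Bond orders are Wiberg bond orders in the IAO basis and charges are IAO charges, at B3LYP-D3(BJ)/def2-SVP. The bond order of C9-C2 at the transition state, 0.31, and that of N8-C5, 0.27, are about the same. Within the two partners, the bonds that the ring takes over stand as C9-N6 with a bond order of 1.32 at the transition state, C2-C5 with a bond order of 2.56 and N6-N8 with a bond order of 2.30. Measured against the whole path, C9-C2 has made 30% of its change in bond order, and N8-C5 has made 23% of its change in bond order. The two forming bonds have made 27% of their change in bond order on average. The blind forecast that the transition state would be central does not hold: the transition state is early.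

The next matter is the charge that passes between the two molecules. Partner A has given up 0.10 e of charge at the transition state, and partner B has taken up 0.10 e of charge at the transition state. Which atoms of the ring-to-be show the shift? At the alkyne carbon bearing the side chain, the calculation sets a charge of -0.05 e on C2 at the reactant end of the path beside a charge of -0.07 e on C2 at the transition state. The terminal alkyne carbon has a charge of -0.22 e on C5 at the reactant end of the path and a charge of -0.26 e on C5 at the transition state. The terminal nitrogen of partner A has a charge of -0.14 e on N8 at the reactant end of the path and a charge of -0.08 e on N8 at the transition state.

Energies now enter, and unless the sentence names something else, read every energy as electronic energy at ωB97M-V/def2-TZVP on geometries from B3LYP-D3(BJ)/def2-SVP in the gas phase and every barrier as measured from the complex of the two partners. Across the whole step, the computed figure is a -54.4 kcal/mol reaction energy at ωB97M-V/def2-TZVP//B3LYP-D3(BJ)/def2-SVP in the gas phase, in electronic energy, between the minima at the two ends of the path. What does it take to bring the two partners into their saddle-point shapes? The electronic distortion energy of partner B at B3LYP-D3(BJ)/def2-SVP in the gas phase, 8.8 kcal/mol, is smaller than that of partner A, 17.0 kcal/mol. The 17.0 kcal/mol of electronic energy to distort partner A, the 8.8 kcal/mol of electronic energy to distort partner B and the electronic interaction energy of -13.1 kcal/mol between them add up to the barrier of 12.7 kcal/mol in electronic energy above the separated molecules at B3LYP-D3(BJ)/def2-SVP in the gas phase. The height of the step remains, and the climb comes out as an 18.3 kcal/mol barrier at ωB97M-V/def2-TZVP//B3LYP-D3(BJ)/def2-SVP in the gas phase, in electronic energy, above the complex of the two partners. The blind forecast of 22.0 kcal/mol for the barrier in electronic energy above the complex of the two partners at ωB97M-V/def2-TZVP//B3LYP-D3(BJ)/def2-SVP in the gas phase proved 3.7 kcal/mol too high.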